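The reactant is `C/C(=C\N)OC(N)=O`, with labels `C/[C:7](O[C:3](=O)[NH2:2])=[CH:4]\N`. C7 is one end of a carbon-carbon double bond; it carries a methyl group and an oxygen atom. That oxygen leads on to the carbonyl carbon C3, which holds the amino nitrogen N2. The other end of the double bond, C4, carries one hydrogen and an amino group of its own.

The product is `CC1(C(N)N)OC1=O`, with labels `C[C:7]1([CH:4](N)[NH2:2])O[C:3]1=O`. In it C7, the oxygen and C3 make a ring of three atoms, and C4 holds two amino groups. Three bonds are redrawn for this. C3-C7 forms. N2-C4 forms. C3-N2 breaks. The double bond C7-C4 drops to a single bond. The reacting atoms C3, C7, C4 and N2 make a ring of four atoms at the transition state.

Which bond would one expect to move at the start? The forecaster reasoned that the amino group on C4 pushes electron density onto C7. It reasoned that C7 would then attack the carbonyl carbon C3 through the oxygen tether, and that C4 would become electron poor in the process. The forecaster thought that only then would N2 have cause to leave C3 and swing over to C4. From this it expected a single saddle point with a path in two stages, the carbon-carbon bond being made ahead of the nitrogen transfer.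

Where would the saddle point lie, and how high? The forecaster argued that the small ring is costly, that the bond from the carbonyl carbon to nitrogen is strong, and that the conjugation of the double bond with its amino group would be lost. The forecaster concluded that the product should lie above the reactant and that the transition state should therefore be late. The forecaster judged that such a rearrangement, lacking a catalyst or a proton relay, should need a high barrier.

Now the path itself. Two conventions come beforehand: bond orders are Wiberg bond orders in the IAO basis, and barriers are counted from the minimum at the reactant end of the path; unless something else is named they are given in electronic energy, in the gas phase, at B3LYP-D3(BJ)/def2-SVP.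

The place to look is the middle of the stretch, at the four-membered ring of reacting atoms. The calculation gives that 50% into the stretch of the path in which the bonds change, the electronic energy at B3LYP-D3(BJ)/def2-SVP in the gas phase stands at 68.6 kcal/mol above the minimum at the reactant end of the path; C3-C7 is 1.54 Å long (bond order 0.74), N2-C4 is 2.02 Å long (0.42), C3-N2 is 1.54 Å long (0.80). As for the saddle point, the transition state comes at 51% of the stretch of the path in which the bonds change. On its position: the blind forecast that the transition state would be late does not hold: judged by how far the bond changes have come, the transition state is central.

What is the sequence of the two new bonds? In the calculation C3-C7 reaches half of its change at 33% of the stretch of the path in which the bonds change, and N2-C4 reaches half of its change at 55% of that stretch. On the sequence: the blind forecast that C3-C7 would change before N2-C4 along the path holds: along the path C3-C7 changes before N2-C4. On the shape of the path: the forecast that the path would run in two stages does not hold: along the path the bonds change in one stage.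

What remains is the old link of N2 to the carbonyl carbon, and the energy at the product end. The calculation gives that 100% into the stretch of the path in which the bonds change, the electronic energy at B3LYP-D3(BJ)/def2-SVP in the gas phase stands at 42.1 kcal/mol above the minimum at the reactant end of the path; C3-C7 is 1.46 Å long (bond order 0.90), N2-C4 is 1.48 Å long (0.96), C3-N2 is 2.25 Å long (0.10).

How high is the climb? The calculation gives a barrier of 68.6 kcal/mol in electronic energy above the minimum at the reactant end of the path at B3LYP-D3(BJ)/def2-SVP in the gas phase. On the same geometries it gives a barrier of 67.4 kcal/mol in electronic energy above the minimum at the reactant end of the path at ωB97M-V/def2-TZVP//B3LYP-D3(BJ)/def2-SVP in the gas phase. On the height: the blind forecast of 48.0 kcal/mol for the barrier in electronic energy above the minimum at the reactant end of the path at B3LYP-D3(BJ)/def2-SVP in the gas phase came out 20.6 kcal/mol too low.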